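A: Here is the step as drawn: `C(=O)(c1ccccc1)[C@@]1(C[CH:8]=[CH2:1])C=CCN([C@H]1CC#N)Cc1ccccc1.C1CC([C:7]#[N+:4][O-:5])CCC1>>C1C(CCCC1)[C:7]1[CH2:1][C@H:8]([O:5][N:4]=1)C[C@@]1(C(c2ccccc2)=O)[C@@H](N(CC=C1)Cc1ccccc1)CC#N`. C1 is the terminal methylene of the allyl group and carries two hydrogens. C8 bears the methylene that joins the alkene to a quaternary ring carbon, and that ring carbon also holds the benzoyl group. On the other partner, C7 carries the cyclohexyl group and is triple-bonded to N4, and O5 on N4 bears the negative charge.

B: What has to change?

A: C1-C7 forms, C8-O5 forms, and C1-C8 becomes a single bond. In the product C7-N4 is a double bond, and the molecule holds a new five-membered ring.

A: As drawn, the step is a cycloaddition of a nitrile oxide to a terminal alkene.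

B: What should one expect from these structures?

A: The forecaster was given the drawings, the changing bonds, the method and what was asked, but no number. The forecaster expected an early transition state, because the step should be strongly exothermic. The forecaster expected both new bonds to be long there, with C1-C7 the shorter of them. The forecaster reasoned that carbon-carbon bonding should dominate the orbital interaction at the open terminus C1. The forecaster thought that C8-O5 would form later, since it pictured a large substituent near C8.

B: And the barrier?

A: The forecaster judged the alkene unactivated, because the ketone and the ring should act on it weakly across the methylene spacer. The forecaster reasoned that dispersion contact between the cyclohexyl group and the large substrate should pull the barrier down. It thought that a cost near the quaternary centre would offset part of that gain.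

B: Now the transition state. How long are the two new bonds there?

A: The saddle point shows C1-C7 of length 2.16 Å and C8-O5 at 2.29 Å in the transition structure. The forecast of 2.22 Å for C1-C7 ended up 0.06 Å too long. The guess of 2.40 Å for C8-O5 came out 0.11 Å too long.

B: How far have they changed?

A: GFN2-xTB yielded both the charges and the Wiberg bond orders. The calculation places C1-C7 with a bond order of 0.28 in the transition state and C8-O5 with a bond order of 0.19.

B: And C1-C8, C7-N4 and N4-O5?

A: The same structure holds C1-C8 with a bond order of 1.68, C7-N4 with a bond order of 2.10 and N4-O5 with a bond order of 1.35.

B: What about the new ring in the product?

A: Its two new bonds stand as C1-C7 at 1.51 Å at the end of the path and C8-O5 at 1.45 Å at the end of the path.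

B: How high is the barrier?

A: The measure is gas-phase electronic energy, from the separate molecules. The source of energies and geometries is a neural network potential named OrbMol v2. The potential was fitted to ωB97M-V with def2-TZVPD. Geometries and energies both include a correction from a small network taught on related steps at the potential's target DFT level. The climb comes out as a 12.2 kcal/mol barrier. The blind guess of 11.0 kcal/mol for the barrier was 1.2 kcal/mol too low. The path was traced from one starting conformer.

B: And the balance between the two sides?

A: For the whole step the computation gives an energy change of -51.0 kcal/mol between the separated, relaxed molecules of the two sides.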